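Notes to self on this ring contraction. Start with the reactant `N[C:9]1=[C:1](N)C[NH:8][C:5]([NH2:4])=[N:3]1`. It is a six-membered ring. C5 sits between the ring nitrogens N8 and N3 and carries the exocyclic amino nitrogen N4. N3 is joined to C9, which bears an amino group and is drawn with a double bond to C1. C1 has an amino group of its own and is linked through a methylene carbon back to N8. The product `N/[C:9](=[N:3]/[C-:5]=[NH2+:4])[C:1]1(N)C[NH:8]1` holds a three-membered ring made of C1, that methylene carbon and N8. C5 is left with N3 and N4 as its only neighbours and is drawn with a negative formal charge next to a positive N4.

As for the bonds: N8-C5 breaks and N8-C1 forms. In the drawings C9-C1 drops to a single bond, and C9-N3 rises to a double bond. C5-N3 drops to a single bond, and C5-N4 rises to a double bond.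

What would one say from the structures alone? The forecaster reasoned that the product should be costly, with a small ring and a carbon left with only two nitrogen neighbours. It thought that C1 would be a poor partner for N8 as long as N8 was still tied to C5. So the forecaster expected the ring to open at C5 to begin with, since the nitrogen lone pairs next to C5 could support what is left there. Closure of the small ring at C1 was expected to come only afterwards, and the forecaster pictured this as a path in two stages. Because the product was thought to lie high, the forecaster expected a late transition state. Its number for the barrier was expected to reflect that costly product.

Now along the path. Conventions once: barriers are counted from the minimum at the reactant end of the path; unless something else is named they are given in electronic energy, in the gas phase, at B3LYP-D3(BJ)/def2-SVP; the bond orders are of Wiberg's kind, in the IAO basis.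

The place to look is the N8-C5 distance, with the N8-C1 distance beside it: at 26% of the stretch of the path in which the bonds change the electronic energy at B3LYP-D3(BJ)/def2-SVP in the gas phase is 52.5 kcal/mol above the minimum at the reactant end of the path, with N8-C1 at 2.33 Å (bond order 0.03), N8-C5 at 1.89 Å (0.76).

Next thing to watch is N8 between its two carbon partners, further on toward the product end: at 75% of that stretch the energy is 79.3 kcal/mol, with N8-C1 at 2.05 Å (bond order 0.48), N8-C5 at 2.73 Å (0.14).

Where is the top? In the calculation the transition state lies at 64% of the stretch of the path in which the bonds change. On its position, the blind forecast that the transition state would be late does not hold: judged by how far the bond changes have come, the transition state is central.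

Do the two bonds at N8 change one after the other? N8-C5 is half changed at 35% of the stretch of the path in which the bonds change, and N8-C1 is half changed at 75% of that stretch. As to the sequence, the blind forecast that N8-C5 would change before N8-C1 along the path holds: along the path N8-C5 changes before N8-C1. The forecast that the path would run in two stages does not hold: the path runs in one stage.

How high is the climb? The path's own top gives a barrier in electronic energy above the minimum at the reactant end of the path at B3LYP-D3(BJ)/def2-SVP in the gas phase that comes to 82.2 kcal/mol. A single point on the same geometry yields a barrier in electronic energy above the minimum at the reactant end of the path at ωB97M-V/def2-TZVP//B3LYP-D3(BJ)/def2-SVP in the gas phase that comes to 90.2 kcal/mol. For the height itself, the blind forecast of 58.0 kcal/mol for the barrier in electronic energy above the minimum at the reactant end of the path at B3LYP-D3(BJ)/def2-SVP in the gas phase was 24.2 kcal/mol too low.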